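On seeing the two structures, the forecaster pictured a single cyclic event in which a carbon-hydrogen bond adds across a carbonyl group. The drawn reaction is `O=[CH:7]O.C[C:3](N)=[O:8]>>C[CH:3](N)[O:8][C:7](=O)O`, and partner A is `O=[CH:7]O`, which bears H7 and C7, and partner B is `C[C:3](N)=[O:8]`, which bears C3 and O8. Read off the structures, C7-H7 breaks, C3-H7 forms and O8-C7 forms, while C3-O8 drops to a single bond. The product `C[CH:3](N)[O:8][C:7](=O)O` carries three oxygen atoms on C7, and C3 ends with four single bonds. The reacting atoms C3, H7, C7 and O8 form a ring of four atoms at the transition state.

The forecaster reasoned that H7 would have to bridge two carbon atoms that share no bond, and it reasoned that such a cramped ring should be costly to reach. It thought that the amino group on C3 would feed electron density into the carbonyl group, so that C3 should accept an incoming hydride poorly. On the other side, the forecaster argued that the positive charge left on C7 would be steadied by its two oxygen atoms, and that the approach of O8 would relieve it further. The forecaster concluded that the loss of H7 and the closing of the oxygen-carbon bond should be coupled in one event. From these points a demanding climb was expected. The forecaster assumed that the oxygen-carbon bond would trail the motion of the hydrogen atom, so O8-C7 was expected to be still long at the saddle point. It thought that C7-H7 would be considerably stretched there. As to the place of the saddle point along the path, the forecaster judged that it would be central.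

The optimised saddle point is characterised by a single imaginary frequency of 1019i cm-1, and the path has a single stage. The geometry comes next, beginning with the bond to hydrogen that is given up. The path starts from C7-H7 measuring 1.11 Å at the reactant end of the path, and the saddle point has C7-H7 measuring 1.32 Å at the transition state. For this distance, the forecast of 1.40 Å for C7-H7 is 0.08 Å longer than the calculated value and counts as a hit. The oxygen-carbon contact is found as O8-C7 measuring 1.54 Å, on the way to O8-C7 measuring 1.33 Å at the product end of the path. The blind forecast of 1.85 Å for O8-C7 at the transition state is 0.31 Å longer than the calculated value. The remaining contact of the ring appears as C3-H7 measuring 1.61 Å.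

How the hydrogen atom moves is visible in the imaginary mode, where C3-H7 makes up 56% of the stretching of the three forming and breaking bonds in the imaginary mode and C7-H7 makes up 40% of the stretching of the three forming and breaking bonds in the imaginary mode. In the same mode, O8-C7 makes up 4% of the stretching of the three forming and breaking bonds in the imaginary mode.

Lengths alone leave open how far each bond has changed, which calls for a definition: the bond orders are of Wiberg's kind, in the IAO basis and the charges are IAO charges, at B3LYP-D3(BJ)/def2-SVP. By this measure O8-C7 stands at 60% of its change in bond order at the transition state, whereas C7-H7 stands at 41% of its change in bond order and C3-H7 stands at 29% of its change in bond order. On these bond orders, the guess that the oxygen-carbon bond would trail the motion of the hydrogen atom does not hold. Over the whole ring, on average the three forming and breaking bonds stand at 43% of their change in bond order. Concerning the place of the saddle point on the path, the blind forecast that the transition state would be central holds: the transition state is central.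

The cost of reaching this geometry is the last question, and its convention is stated once: barriers are counted from the complex of the two partners; unless something else is named they are given in electronic energy, in the gas phase, at ωB97M-V/def2-TZVP//B3LYP-D3(BJ)/def2-SVP. Splitting the climb between the two molecules, the 40.0 kcal/mol of electronic energy to distort partner A, the 17.7 kcal/mol of electronic energy to distort partner B and the electronic interaction energy of 3.6 kcal/mol between them add up to the barrier of 61.3 kcal/mol in electronic energy above the separated molecules at B3LYP-D3(BJ)/def2-SVP in the gas phase. Between the two ends of the path the calculation finds a reaction energy in electronic energy between the minima at the two ends of the path at ωB97M-V/def2-TZVP//B3LYP-D3(BJ)/def2-SVP in the gas phase that comes to 5.3 kcal/mol. The climb itself comes out as a barrier of 76.3 kcal/mol in electronic energy above the complex of the two partners at ωB97M-V/def2-TZVP//B3LYP-D3(BJ)/def2-SVP in the gas phase. Set against that number, the blind forecast of 48.0 kcal/mol for the barrier in electronic energy above the complex of the two partners at ωB97M-V/def2-TZVP//B3LYP-D3(BJ)/def2-SVP in the gas phase lies 28.3 kcal/mol under the calculated value.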